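Which groups stand on the atoms that react? The reaction as drawn, with its labels, is `O=[C:8]=[CH:2]Br.CC[CH:5]=[O:1]>>CC[C@@H:5]1[C@@H:2](Br)[C:8](=O)[O:1]1`. The step drawn here, read from left to right, is a [2+2] cycloaddition of a ketene with a carbonyl compound to a beta-lactone.

What does the ketene carry? In `O=[C:8]=[CH:2]Br`, bromoketene, C8 is the central carbon: it holds a terminal oxygen by one double bond and C2 by a second double bond. C2 bears one bromine and one hydrogen. The two carbons of this unit therefore differ as drawn: C8 has neither hydrogen nor halogen on it, and C2 has both.

What stands at the carbonyl partner? `CC[CH:5]=[O:1]` is propanal. Its carbonyl carbon C5 bears one hydrogen and an ethyl group, and its carbonyl oxygen O1 is bonded to C5 alone.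

Which atoms are joined? Two bonds form, and both run between the two molecules. C2-C5 forms between the bromine-bearing carbon and the carbonyl carbon of propanal. C8-O1 forms between the central ketene carbon and the carbonyl oxygen of propanal.

What becomes of the double bonds already present? C2-C8 drops to a single bond, and C5-O1 drops to a single bond. The double bond from C8 to its terminal oxygen stays in place, and nothing breaks.

What is new in `CC[C@H:5]1[O:1][C:8](=O)[C@@H:2]1Br`? It has a four-membered ring of O1, C8, C2 and C5. C8 is now a ring carbonyl carbon, and O1 is the ring oxygen between C8 and C5. C2 keeps its bromine and hydrogen, C5 keeps its ethyl group and hydrogen, and each of these two carbons is drawn with a defined configuration.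

Both barriers are electronic energies in the gas phase, counted from the separated molecules, on geometries from B3LYP-D3(BJ)/def2-SVP. 14.5 kcal/mol at B3LYP-D3(BJ)/def2-SVP, 18.3 kcal/mol at ωB97M-V/def2-TZVP: this step's barrier moves by +3.8 kcal/mol between the two. Among the 357 steps of its class computed alike the median move is +4.8 kcal/mol; between +3.5 kcal/mol and +6.6 kcal/mol lie eight of ten: this step lies inside that span. Add the class's median to a barrier at B3LYP-D3(BJ)/def2-SVP: in eight of ten or more of these steps the sum lay within 1.8 kcal/mol of the barrier at ωB97M-V/def2-TZVP; on a next step of the class allow for as much. This step's own sum, 19.3 kcal/mol, misses its barrier at ωB97M-V/def2-TZVP by 1.0 kcal/mol: within the allowance.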